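The forecaster had the two drawn molecules, the product, and the list of bonds that change; it had no geometry, no energy and no charge from any calculation. To fix the names, partner A is `C=C/C=C/[c:7]1[cH:9][cH:4][cH:3]o1`, which bears C3, C4, C7 and C9, and partner B is `N#C/[CH:8]=[CH:2]\C#N`, which bears C2 and C8. As drawn, partner A is a five-membered ring holding one oxygen, with a four-carbon chain of two double bonds attached at C7, while C3 on the other side of the oxygen bears only hydrogen. Partner B is a cis alkene with a cyano group on each of its two carbons. In the product C7-C8 forms and C3-C2 forms, so an oxygen bridge spans the new six-membered carbon ring. The reaction as a whole is `C=C/C=C/[c:7]1o[cH:3][cH:4][cH:9]1.N#C/[CH:8]=[CH:2]\C#N>>C=C/C=C/[C@:7]12O[C@H:3]([CH:4]=[CH:9]1)[C@H:2](C#N)[C@@H:8]2C#N`.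

On the height of the climb, the forecaster reasoned that the ring would give electrons to the alkene. It thought that the two cyano groups would make the alkene a strong taker of charge, which should keep the climb down. It also argued that the ring would have to give up its special stability, which should keep the climb from being small. For the two new bonds, the forecaster reasoned that the chain on C7 could spread out whatever charge or radical character builds up there, and that it would also get in the way of the incoming alkene. It therefore expected the bond at C7 to be the longer of the two at the saddle point, and the bond at the unsubstituted C3 to be the shorter. With one bond expected to be made in good part and the other still long, the forecaster judged that the saddle point would be central.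

Now to the optimised saddle point, where the reacting atoms make a ring of six atoms in the endo arrangement. At the carbon that carries the chain, the calculation finds a C7-C8 distance of 2.31 Å at the transition state. The forecast of 2.45 Å for C7-C8 was 0.14 Å too long, which counts as a hit. At the other end of the ring, the optimised structure has a C3-C2 distance of 1.88 Å. For this contact, the forecast of 2.15 Å for C3-C2 was 0.27 Å too long.

How far along are the two bonds by a count of electrons? As a convention, the bond orders are of Wiberg's kind, in the IAO basis and the charges are IAO charges, at B3LYP-D3(BJ)/def2-SVP. By that count, C7-C8 has made 35% of its change in bond order at the transition state, and C3-C2 has made 63% of its change in bond order. Over the pair, the two forming bonds have made 49% of their change in bond order on average. As to where the saddle point lies on the path: the blind forecast that the transition state would be central holds: the saddle point is central.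

What is left is the energy. One convention applies: unless something else is named, an energy here is an electronic energy at ωB97M-V/def2-TZVP on geometries from B3LYP-D3(BJ)/def2-SVP in the gas phase, and a barrier is counted from the separated molecules. Several methods were tried on the same geometries: the barrier in electronic energy above the separated molecules in the gas phase, always with the saddle point and the minima on both sides as optimised at B3LYP-D3(BJ)/def2-SVP, comes to 13.7 kcal/mol at B3LYP-D3(BJ)/def2-SVP, 16.6 kcal/mol at B3LYP-D3(BJ)/def2-TZVP, 15.2 kcal/mol at ωB97X-D/6-311+G(d,p), 17.4 kcal/mol at ωB97X-D/def2-TZVP and 15.1 kcal/mol at ωB97M-V/def2-TZVP. On that last figure, the blind forecast of 16.0 kcal/mol for the barrier in electronic energy above the separated molecules at ωB97M-V/def2-TZVP//B3LYP-D3(BJ)/def2-SVP in the gas phase was 0.9 kcal/mol too high, which counts as a hit.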